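The methyl member: `CC(C)(C)[N+:1](=[CH2:6])[O-:3].C[C:5]#[CH:7]>>CC(C)(C)[N:1]1[CH2:6][C:5](C)=[CH:7][O:3]1`
The chloro member: `CC(C)(C)[N+:1](=[CH2:6])[O-:3].Cl[C:5]#[CH:7]>>CC(C)(C)[N:1]1[CH2:6][C:5](Cl)=[CH:7][O:3]1`
Each of the two reactions drawn here, read from left to right, is a 1,3-dipolar cycloaddition of a nitrone to an alkyne.

One change separates the two structures: the group on C5 of the alkyne is a methyl group in the methyl member and a chlorine atom in the chloro member. Everything else is shared. The nitrone is the same molecule in both: N1 carries a tert-butyl group, is double-bonded to the methylene carbon C6 and single-bonded to O3, with a formal plus charge on N1 and a formal minus charge on O3. The alkyne is terminal, with C5 triple-bonded to C7 and a hydrogen on C7. In both members two bonds form: C6-C5 and O3-C7. None of the drawn bonds breaks. C6-N1 drops to a single bond, and C5-C7, triple in the alkyne, is drawn double in the product. The varied group sits directly on C5, an atom that gains a bond, and next to C7, the other alkyne carbon. The products are neutral five-membered rings running N1, C6, C5, C7, O3 and back to N1, with the tert-butyl group on N1, a double bond between C5 and C7, and the methyl group or the chlorine atom on C5.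

No lower barrier is named where the two lie within 1.0 kcal/mol; all barriers here come from one level, B3LYP-D3(BJ)/def2-SVP, in the gas phase; the geometries come from B3LYP-D3(BJ)/def2-SVP for both kinds of energy, the harmonic frequencies from the same level; for either member a barrier is the height above the separated molecules; the free energies are for 298.15 K, each molecule taken as an ideal gas at 1 atm; at the saddle point the two molecules move as one: of two molecules' translation and rotation only one molecule's is left, and the free energy counts that loss where the electronic energy does not.

The methyl member's barrier stands at 11.3 kcal/mol and the chloro member's at 8.2 kcal/mol in electronic energy: the chloro member has the lower barrier, by 3.1 kcal/mol.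

In free energy the calculation gives 23.9 kcal/mol for the methyl member and 20.0 kcal/mol for the chloro member: the two lie 3.9 kcal/mol apart, and the chloro member has the lower barrier.

The barriers move by +12.6 kcal/mol for the methyl member and by +11.8 kcal/mol for the chloro member between electronic energy and free energy: the gap (the chloro member's barrier less the methyl member's) goes from -3.1 kcal/mol to -3.9 kcal/mol and so moves by 0.8 kcal/mol.

Taking the counted pairs of the class together, 332 pairs of 337 reactions, a gap moves by 0.4 kcal/mol in the median where a barrier moves by 13.5 kcal/mol (sizes alone), and by 0.9 kcal/mol or less in eight pairs of ten; where the gap is called in electronic energy, in 222 pairs, the order holds in free energy in 196, turns in none and is too close to call in 26; this pair is among those counted.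

For a further pair of this class, the gap in free energy is estimated as the gap in electronic energy, plus or minus 0.9 kcal/mol in eight cases of ten; a barrier by itself moves by 13.5 kcal/mol in the median, at least twice as far as a gap (0.4 kcal/mol); these numbers leave aside how near the harmonic treatment comes to the truth.

This pair's gap moves by 0.8 kcal/mol, within the allowance of 0.9 kcal/mol; the order of the two holds, with the chloro member the lower in electronic energy as in free energy.

How often such an estimate holds was counted on some computed cases of the class; for further cases it may hold less often.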